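Which bonds have to be made and broken in `CC[C@@H:3](C(C)(C)C)[C:8](=O)[CH:9]=[N+:5]=[N-:6]>>CC[C@@H:3](C(C)(C)C)[CH:9]=[C:8]=O.[N:5]#[N:6]`? C3-C9 forms, C3-C8 breaks and C9-N5 breaks. C3, with its hydrogen, its ethyl group and its tert-butyl group, starts on the carbonyl carbon C8 and ends on C9, the carbon that carried the nitrogen atoms. C8-C9 rises to a double bond, and N5 and N6 leave as `N#N`. All of that is read from the drawings, and it says nothing yet about energy. As drawn, from left to right, this step is a Wolff rearrangement.

A sceptic asks next where the structures come from. The saddle point and the minima on both sides were optimised at B3LYP-D3(BJ)/def2-SVP, and each further level named below is a single point on those structures. Two questions are open. How high is the barrier at the level of the geometries, and what is the reaction energy? What does each further level give for the same structures?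

Unless something else is named, an energy here is an electronic energy at B3LYP-D3(BJ)/def2-SVP in the gas phase, and a barrier is counted from the reactant at its lowest located minimum. Take the level of the geometries to begin with. The calculation gives a barrier of 42.6 kcal/mol in electronic energy above the reactant at its lowest located minimum at B3LYP-D3(BJ)/def2-SVP in the gas phase. For the two sides of the step it gives a reaction energy of -21.0 kcal/mol in electronic energy between the separate, relaxed molecules of the two sides at B3LYP-D3(BJ)/def2-SVP in the gas phase.

A barrier is always a barrier at some level, and one level alone leaves the second question open. What does ωB97M-V/def2-TZVP give on these structures? The step now comes out with a barrier of 32.8 kcal/mol in electronic energy above the reactant at its lowest located minimum at ωB97M-V/def2-TZVP//B3LYP-D3(BJ)/def2-SVP in the gas phase. Its two sides are separated by a reaction energy of -32.4 kcal/mol in electronic energy between the separate, relaxed molecules of the two sides at ωB97M-V/def2-TZVP//B3LYP-D3(BJ)/def2-SVP in the gas phase. Going from B3LYP-D3(BJ)/def2-SVP to ωB97M-V/def2-TZVP//B3LYP-D3(BJ)/def2-SVP, in electronic energy in the gas phase, lowers the barrier, counted from the reactant at its lowest located minimum, by 9.8 kcal/mol.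

One level remains to be asked, again on the same structures. Here the calculation arrives at a barrier of 37.2 kcal/mol in electronic energy above the reactant at its lowest located minimum at ωB97X-D/6-311+G(d,p)//B3LYP-D3(BJ)/def2-SVP in the gas phase. The two sides come with a reaction energy of -29.4 kcal/mol in electronic energy between the separate, relaxed molecules of the two sides at ωB97X-D/6-311+G(d,p)//B3LYP-D3(BJ)/def2-SVP in the gas phase. Going from B3LYP-D3(BJ)/def2-SVP to ωB97X-D/6-311+G(d,p)//B3LYP-D3(BJ)/def2-SVP, in electronic energy in the gas phase, lowers the barrier, counted from the reactant at its lowest located minimum, by 5.4 kcal/mol.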